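In `CC(C)(C)O[C:9](/[CH:1]=[N:7]/C)=[N+:2]=[N-:4]>>CC(C)(C)O[c:9]1[cH:1][n:7](C)[n:4][n:2]1`, a tert-butoxy group sits on C9, a hydrogen on C1 and a methyl group on N7. As drawn, from left to right, this step is a ring closure of an alpha-diazoimine to a 1,2,3-triazole. The reactant holds the reacting atoms in an open chain of five: N4 is the terminal atom of the diazo group, N2 is its central atom and is bonded to C9, C9 is bonded to C1, and C1 carries a double bond to N7, the imine nitrogen. As drawn, N2 bears a formal positive charge and N4 a formal negative charge. The new bond N7-N4 forms between the two ends of that chain and closes a five-membered ring. C1-C9 rises to a double bond, and N7-C1 and C9-N2 each drop to a single bond. N7 is bonded to three partners in the product: C1, N4 and the methyl carbon. The product as drawn carries no formal charges. A solvent model enters by single points alone, on the geometries optimised in the gas phase; every barrier is taken from the reactant at its lowest located minimum; barriers are told in electronic energy, at B3LYP-D3(BJ)/def2-SVP. This step's barrier stands at 5.9 kcal/mol in a conductor-like polarizable continuum model of acetonitrile and at 5.4 kcal/mol in the SMD (solvation model based on density) continuum model of acetonitrile: the change of model shifts the barrier by -0.5 kcal/mol. With 92 steps of this class counted, the barrier shifts by a median of -0.6 kcal/mol, in eight of ten steps by -0.7 kcal/mol to -0.4 kcal/mol; this step is one of the counted; it lies within that span. Where a further step of this class comes in, the class's rule gives that step's barrier in the SMD model of acetonitrile as the one in the conductor-like model of acetonitrile less 0.6 kcal/mol; the margin that goes with the estimate is 0.2 kcal/mol, the span's greatest distance from the median; no error of a continuum model is in that margin, only the spread of the shift. Taking this step as the case, 5.9 kcal/mol less 0.6 kcal/mol is 5.3 kcal/mol; computed in the SMD model of acetonitrile, the barrier is 5.4 kcal/mol, so that 0.1 kcal/mol lies between the two, inside the margin; with nothing taken off the gap would be 0.5 kcal/mol.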